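In `COc1cccc([C:5]2=[C:7](C#N)[C@H:8]3O[C@@H:1]2[CH:4]=[CH:3]3)c1>>COc1cccc(-[c:5]2[c:7](C#N)[cH:8]o[cH:1]2)c1.[CH:3]#[CH:4]` no bond is drawn as new, and two bonds have to break, C8-C3 and C1-C4. C1 and C8 are the bridgeheads, joined through the oxygen, and C3 and C4 form the two-carbon bridge that leaves as `C#C`. C5 carries the methoxyphenyl group and C7 the cyano group. The ring of five atoms, C1, C5, C7, C8 and the oxygen, stays and becomes `COc1cccc(-[c:5]2[cH:1]o[cH:8][c:7]2C#N)c1`. In the drawing, C8-C7 and C5-C1 gain double-bond character, C3-C4 rises to a triple bond, and C7-C5 drops to a single bond.

The step drawn here, read from left to right, is a retro-Diels-Alder loss of an alkyne from a 7-oxanorbornadiene to a furan.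

How high is the saddle point of this step, and what separates its two sides? The saddle point and the minima on both sides were optimised at B3LYP-D3(BJ)/def2-SVP, and each other level named below is a single point on those geometries. What follows is electronic energy at B3LYP-D3(BJ)/def2-SVP in the gas phase wherever nothing else is named, with each barrier counted from the reactant at its lowest located minimum. For this step the calculation finds a barrier in electronic energy above the reactant at its lowest located minimum at B3LYP-D3(BJ)/def2-SVP in the gas phase that comes to 39.9 kcal/mol. Between the two sides stands a 19.9 kcal/mol reaction energy in electronic energy between the separate, relaxed molecules of the two sides at B3LYP-D3(BJ)/def2-SVP in the gas phase.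

What does B3LYP/def2-SVP give on those geometries? The answer is a barrier in electronic energy above the reactant at its lowest located minimum at B3LYP/def2-SVP//B3LYP-D3(BJ)/def2-SVP in the gas phase that comes to 40.3 kcal/mol, beside a 14.1 kcal/mol reaction energy in electronic energy between the separate, relaxed molecules of the two sides at B3LYP/def2-SVP//B3LYP-D3(BJ)/def2-SVP in the gas phase. Going from B3LYP-D3(BJ)/def2-SVP to B3LYP/def2-SVP//B3LYP-D3(BJ)/def2-SVP, in electronic energy in the gas phase, moves the barrier, counted from the reactant at its lowest located minimum, by 0.4 kcal/mol, which counts as about the same.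

And PBE0-D3(BJ)/def2-TZVP, with its other name and other basis set? The step now has a barrier in electronic energy above the reactant at its lowest located minimum at PBE0-D3(BJ)/def2-TZVP//B3LYP-D3(BJ)/def2-SVP in the gas phase that comes to 44.5 kcal/mol, and the two sides stand apart by a 26.0 kcal/mol reaction energy in electronic energy between the separate, relaxed molecules of the two sides at PBE0-D3(BJ)/def2-TZVP//B3LYP-D3(BJ)/def2-SVP in the gas phase. Going from B3LYP-D3(BJ)/def2-SVP to PBE0-D3(BJ)/def2-TZVP//B3LYP-D3(BJ)/def2-SVP, in electronic energy in the gas phase, raises the barrier, counted from the reactant at its lowest located minimum, by 4.6 kcal/mol.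

What comes out at ωB97M-V/def2-TZVP? Here the saddle point has a barrier in electronic energy above the reactant at its lowest located minimum at ωB97M-V/def2-TZVP//B3LYP-D3(BJ)/def2-SVP in the gas phase that comes to 43.6 kcal/mol, and the two sides have a 19.8 kcal/mol reaction energy in electronic energy between the separate, relaxed molecules of the two sides at ωB97M-V/def2-TZVP//B3LYP-D3(BJ)/def2-SVP in the gas phase. Going from B3LYP-D3(BJ)/def2-SVP to ωB97M-V/def2-TZVP//B3LYP-D3(BJ)/def2-SVP, in electronic energy in the gas phase, raises the barrier, counted from the reactant at its lowest located minimum, by 3.7 kcal/mol.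

One level remains open: what does ωB97X-D/def2-TZVP give for the same saddle point? The loss of the bridge carries a barrier in electronic energy above the reactant at its lowest located minimum at ωB97X-D/def2-TZVP//B3LYP-D3(BJ)/def2-SVP in the gas phase that comes to 44.7 kcal/mol, next to a 19.1 kcal/mol reaction energy in electronic energy between the separate, relaxed molecules of the two sides at ωB97X-D/def2-TZVP//B3LYP-D3(BJ)/def2-SVP in the gas phase. Going from B3LYP-D3(BJ)/def2-SVP to ωB97X-D/def2-TZVP//B3LYP-D3(BJ)/def2-SVP, in electronic energy in the gas phase, raises the barrier, counted from the reactant at its lowest located minimum, by 4.8 kcal/mol.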